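Student: When these two molecules join into a ring, where on the way does the top of the climb lie, and do the two new bonds close at one pace?

Let us start at the reactant end, where every bond is still as drawn. One partner is `CC(=O)[N-:9][N+:2](C)=[CH2:1]`. Read it slowly. C1 is a methylene carbon, doubly bonded to N2. N2 bears a methyl group and the formal positive charge. Its other neighbour is N9, which bears the formal negative charge and an acetyl group. So the three atoms C1, N2 and N9 form a chain with a carbon at one end and a nitrogen at the other. The second partner is `NC(=O)[CH:4]=[CH2:8]`, acrylamide. Here C4 carries the amide group, and C8 is the free methylene end of the double bond.

Now look at the product, `CC(=O)[N:9]1[N:2](C)[CH2:1][C@H:4](C(N)=O)[CH2:8]1`. It holds a five-membered ring made of N9, N2, C1, C4 and C8. Two bonds form to close it. C1-C4 forms, a link between two carbons. N9-C8 forms, a link between nitrogen and carbon. Inside the first partner, C1-N2 drops to a single bond. Inside the second, C4-C8 drops to a single bond. The formal charges on N2 and N9 are gone in the product. The calculation follows the exo arrangement of the transition state, with the carbonyl group of acrylamide s-trans to the C4-C8 double bond.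

That leaves three things open. How high is the climb? Where on the path does its top lie? Which of the two new bonds has come further at a given point?

Two conventions are needed to read what follows. For the energies, barriers are counted from the complex of the two partners; unless something else is named they are given in electronic energy, in the gas phase, at B3LYP-D3(BJ)/def2-SVP. For the bonds, bond orders are Wiberg bond orders in the IAO basis.

The height comes next. The path passes over a barrier of 11.6 kcal/mol in electronic energy above the complex of the two partners at B3LYP-D3(BJ)/def2-SVP in the gas phase. On the same geometries, a second method finds a barrier of 14.5 kcal/mol in electronic energy above the complex of the two partners at ωB97M-V/def2-TZVP//B3LYP-D3(BJ)/def2-SVP in the gas phase.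

As for the place of the top, the transition state comes at 43% of the stretch of the path in which the bonds change.

Now walk on a short way and look at the two gaps that are closing, the one between the carbons and the one between nitrogen and carbon. Set the lengths side by side, and then the bond orders. In the computed path, 49% into the stretch of the path in which the bonds change, the electronic energy at B3LYP-D3(BJ)/def2-SVP in the gas phase stands at 11.1 kcal/mol above the complex of the two partners; C1-C4 is 2.00 Å long (bond order 0.55), N9-C8 is 2.27 Å long (0.34).

What does the sequence look like over the whole stretch? Along the path N9-C8 lags behind C1-C4.

The remaining thing to inspect is the product end. Look again at the same two bonds in the closed ring, and at where the energy has arrived relative to the complex. There, 100% into the stretch of the path in which the bonds change, the electronic energy at B3LYP-D3(BJ)/def2-SVP in the gas phase stands at 19.9 kcal/mol below the complex of the two partners; C1-C4 is 1.57 Å long (bond order 0.96), N9-C8 is 1.54 Å long (0.92).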